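As drawn, the bromo member is `Br[C:8]([CH:6]=[CH2:2])=[CH2:9].Fc1c(F)c(F)c(C[CH:7]=[O:4])c(F)c1F>>Fc1c(F)c(F)c(C[C@H:7]2[CH2:2][CH:6]=[C:8](Br)[CH2:9][O:4]2)c(F)c1F`. The halogen sits on C8, an inner carbon of the diene `[CH2:2]=[CH:6][C:8](=[CH2:9])Br`. The pentafluorophenyl group of the aldehyde `[O:4]=[CH:7]Cc1c(F)c(F)c(F)c(F)c1F` stands on the methylene bonded to the carbonyl carbon C7. The fluoro member differs in one group alone: its diene `[CH2:2]=[CH:6][C:8](=[CH2:9])F` carries fluorine on C8 in place of bromine. Two bonds form. C2-C7 joins one end of the diene to the carbonyl carbon, and C9-O4 joins the other end to the carbonyl oxygen. C8 gains no new bond itself, but it is the direct neighbour of C9, which does. In the same step C7-O4 drops to a single bond, and so do C2-C6 and C8-C9, while C6-C8 rises to a double bond. The halogen stays on C8 throughout, and the product `Fc1c(F)c(F)c(C[C@H]2CC=C(Br)CO2)c(F)c1F` is a six-membered ring holding one oxygen.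

The forecaster reasoned that the halogen would matter through the donor ability of the diene. It reasoned that bromine would raise the occupied frontier orbital of the diene through its high-lying lone pairs. The forecaster expected fluorine to lower that orbital as a strong acceptor. It expected fluorine to make the diene carbons less nucleophilic toward the carbonyl carbon. The forecaster concluded that the bromo member should have the lower barrier. It guessed the size of the gap from the remote position of the halogen.

Unless something else is named, barriers are counted from the separated molecules and given in electronic energy, in the gas phase, at ωB97M-V/def2-TZVP//B3LYP-D3(BJ)/def2-SVP. Each member's transition state is the exo one; the endo paths are not compared here. The blind forecast that the bromo member would have the lower barrier holds: the barrier in electronic energy above the separated molecules at ωB97M-V/def2-TZVP//B3LYP-D3(BJ)/def2-SVP in the gas phase for the fluoro member, 30.3 kcal/mol, is higher than that for the bromo member, 27.8 kcal/mol. On the size of the difference, the blind forecast of 1.5 kcal/mol for the gap by which the bromo member would lie below the other, both barriers taken in electronic energy above the separated molecules at ωB97M-V/def2-TZVP//B3LYP-D3(BJ)/def2-SVP in the gas phase, came out 1.0 kcal/mol too small, which counts as a hit. For the pair as a whole, the barrier in electronic energy above the separated molecules at ωB97M-V/def2-TZVP//B3LYP-D3(BJ)/def2-SVP in the gas phase of the fluoro member lies 2.5 kcal/mol above that of the bromo member.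

What, then, do the two transition states look like? The bond to ask about at once is C9-O4, which forms at the neighbour of C8, and then C2-C7, at the other end of the diene. By bond order is meant the Wiberg bond order in the IAO basis, at B3LYP-D3(BJ)/def2-SVP. For these two bonds, the two members are about the same in the C2-C7 distance, the C9-O4 distance, the share of its change in bond order that C2-C7 has made and the share of its change in bond order that C9-O4 has made, all at the transition state. As for the position along the path, the transition state is central in both members. The step ends at the two products, `Fc1c(F)c(F)c(C[C@H]2CC=C(Br)CO2)c(F)c1F` and `FC1=CC[C@H](Cc2c(F)c(F)c(F)c(F)c2F)OC1`, and for them the reaction energy in electronic energy between the separate, relaxed molecules of the two sides at ωB97M-V/def2-TZVP//B3LYP-D3(BJ)/def2-SVP in the gas phase for the fluoro member, -27.0 kcal/mol, is higher than that for the bromo member, -30.0 kcal/mol. For the barriers at the level of the geometry, the barrier in electronic energy above the separated molecules at B3LYP-D3(BJ)/def2-SVP in the gas phase for the fluoro member, 24.4 kcal/mol, is higher than that for the bromo member, 22.3 kcal/mol.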